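Trifluoromethyl member: `CO[C:4]1=[CH:9][C:3](=O)[C@@H:8]1C(F)(F)F>>CO/[C:4]([CH:9]=[C:3]=O)=[CH:8]/C(F)(F)F`. Cyanomethyl member: `CO[C:4]1=[CH:9][C:3](=O)[C@@H:8]1CC#N>>CO/[C:4]([CH:9]=[C:3]=O)=[CH:8]/CC#N`. The pair shown is made of two reactions of a single class: from left to right as drawn, an electrocyclic ring opening of a cyclobutenone to a vinylketene each time.

The single change between the two reactions is the group on C8: a trifluoromethyl group in the trifluoromethyl member, a cyanomethyl group in the cyanomethyl member. The left-hand side of each reaction is a four-membered ring of C3, C9, C4 and C8, with C3 as the carbonyl carbon, a methoxy group on C4 and a double bond between C4 and C9. The right-hand side is an open chain, with the carbonyl oxygen, C3, C9, C4 and C8 in that sequence. In both members, C3-C8 breaks and the ring is gone. C3-C9 rises to a double bond. C4-C8 rises to a double bond. C9-C4 drops to a single bond. The changed group stands on C8 on both sides, an atom whose bonds change: on the left-hand side C8 is one end of the C3-C8 bond, and on the right-hand side it is the chain end of the C4-C8 double bond. In the trifluoromethyl member, the carbon attached to C8 bears three fluorine atoms. In the cyanomethyl member, that carbon is a methylene carbon, and the cyano group stands one carbon away from C8.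

For both members the reaction energy is taken between the reactant and the product, each at its lowest located minimum, right-hand side less left-hand side; at neither level is a structure relaxed again: reactants and products stand as optimised at B3LYP-D3(BJ)/def2-SVP; only the level changes; the reaction energies stay electronic and in the gas phase; reaction energies are ranked with their signs, the more negative being the lower, and not ranked at 1.0 kcal/mol or less apart. The trifluoromethyl member has a reaction energy of -0.5 kcal/mol at B3LYP/def2-SVP, the cyanomethyl member one of 2.1 kcal/mol; the trifluoromethyl member's reaction energy is the lower of the two, by 2.6 kcal/mol. For the reaction energy at B3LYP-D3(BJ)/def2-SVP the calculation returns -0.7 kcal/mol for the trifluoromethyl member and 2.2 kcal/mol for the cyanomethyl member; the two differ by 2.9 kcal/mol, with the trifluoromethyl member the lower. The cyanomethyl member's reaction energy less the trifluoromethyl member's equals the energy of an exchange on paper, in which the cyanomethyl member's reaction runs forwards and the trifluoromethyl member's backwards. As the level changes, the trifluoromethyl member's reaction energy shifts by -0.2 kcal/mol, the cyanomethyl member's by +0.1 kcal/mol; the difference between the two changes by 0.3 kcal/mol, from +2.6 kcal/mol to +2.9 kcal/mol. From 307 reactions of this class 350 pairs were formed and counted: 0.4 kcal/mol is the median size of a difference's change, 0.6 kcal/mol that of a reaction energy's shift; in eight pairs out of ten the change is 0.8 kcal/mol or less; ranking is possible at B3LYP/def2-SVP for 253 pairs: at B3LYP-D3(BJ)/def2-SVP the ranking comes out the same in 238, opposite in none, too close to call in 15; this pair was itself counted. For a pair of the class that was not counted, estimate the difference at B3LYP-D3(BJ)/def2-SVP by the one at B3LYP/def2-SVP; eight times out of ten the two lie within 0.8 kcal/mol; in 238 of the 253 ranked pairs the lower member stays the same; for a single reaction energy the median shift is 0.6 kcal/mol, above the difference's 0.4 kcal/mol yet under two times that; the counts compare one setting with the other and give no verdict on either level. Held against that rule, this pair's difference changes by 0.3 kcal/mol, within the rule's 0.8 kcal/mol; the ranking is the same both times: the trifluoromethyl member lies lower at B3LYP/def2-SVP and at B3LYP-D3(BJ)/def2-SVP.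

How often such an estimate holds was counted on some computed cases of the class; for further cases it may hold less often.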